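Question: for the step `[C-:2]#[O+:4].CC[C:8](=O)[O:5]N>>CC[C:8](=O)[C:2](=[O:4])[O:5]N`, how high is the barrier, and how far does the number differ from level to level?

Answer: in `CC[C:8](=O)[O:5]N`, C8 carries an ethyl group and a carbonyl oxygen and is singly bonded to O5, and O5 carries the amino group. In `[C-:2]#[O+:4]`, C2 is the carbon of carbon monoxide, triply bonded to O4 as drawn, with the negative formal charge on C2 and the positive one on O4. In `CC[C:8](=O)[C:2](=[O:4])[O:5]N`, C2 is bonded to both C8 and O5 and keeps O4 as a carbonyl oxygen. Comparing the two sides, C8-C2 forms, C2-O5 forms and C8-O5 breaks, while C2-O4 drops to a double bond. At the saddle point, C8, C2 and O5 form a three-membered ring, and C2-O4 lies outside it.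

The saddle point and the minima on both sides were optimised at B3LYP-D3(BJ)/def2-SVP. How high does the saddle point lie? What does the dispersion term contribute? What happens to the number when functional and basis set are both replaced?

Energies are given in electronic energy at B3LYP-D3(BJ)/def2-SVP in the gas phase, unless something else is named, and a barrier is counted from the separated molecules. For the level of the optimisation, the calculation arrives at a barrier of 45.5 kcal/mol in electronic energy above the separated molecules at B3LYP-D3(BJ)/def2-SVP in the gas phase.

The first single point leaves out the dispersion term. It yields a barrier of 48.8 kcal/mol in electronic energy above the separated molecules at B3LYP/def2-SVP//B3LYP-D3(BJ)/def2-SVP in the gas phase. At B3LYP-D3(BJ)/def2-SVP, in electronic energy, the D3(BJ) dispersion term lowers the barrier, counted from the separated molecules, by 3.4 kcal/mol.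

The remaining level replaces both functional and basis set. This single point comes to a barrier of 54.9 kcal/mol in electronic energy above the separated molecules at ωB97M-V/def2-TZVP//B3LYP-D3(BJ)/def2-SVP in the gas phase. Going from B3LYP-D3(BJ)/def2-SVP to ωB97M-V/def2-TZVP//B3LYP-D3(BJ)/def2-SVP, in electronic energy in the gas phase, raises the barrier, counted from the separated molecules, by 9.4 kcal/mol.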